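`FC(F)(F)[C:2]#[N+:9][O-:7].FC(F)(F)Oc1ccc([C:5]#[N:3])cc1`

Two bonds have to be made, C2-N3 and O7-C5, and two triple bonds, C2-N9 and N3-C5, have to drop to double bonds in the reaction `FC(F)(F)[C:2]#[N+:9][O-:7].FC(F)(F)Oc1ccc([C:5]#[N:3])cc1>>FC(F)(F)Oc1ccc(-[c:5]2[o:7][n:9][c:2](C(F)(F)F)[n:3]2)cc1`. The step drawn here, read from left to right, is a 1,3-dipolar cycloaddition of a nitrile oxide to a nitrile. One molecule, `FC(F)(F)[C:2]#[N+:9][O-:7]`, is the nitrile oxide: C2 is triple-bonded to N9, N9 carries the formal positive charge, O7 is bonded to N9 and carries the formal negative charge, and a trifluoromethyl group stands on C2. The other molecule, `FC(F)(F)Oc1ccc([C:5]#[N:3])cc1`, is the nitrile: C5 is triple-bonded to N3, and C5 stands on a benzene ring that bears a trifluoromethoxy group in the para position. The two molecules are joined at both ends of each reacting unit. C2, the carbon end of the nitrile oxide, bonds to N3, the nitrogen of the cyano group. O7, the oxygen end, bonds to C5, the carbon of the cyano group. N9 and O7 stay bonded to each other throughout, and N9 gains no new partner. The trifluoromethyl group, the trifluoromethoxy group and the benzene ring stay as drawn. At the saddle point the reacting atoms C2, N3, C5, O7 and N9 form a ring of five atoms. New in the product, `FC(F)(F)Oc1ccc(-[c:5]2[n:3][c:2](C(F)(F)F)[n:9][o:7]2)cc1`, is a five-membered oxadiazole ring with the sequence O7, N9, C2, N3, C5, and the formal charges are gone; C2 now bears the trifluoromethyl group and C5 the para-substituted benzene ring.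

In this class two molecules meet at the saddle point; level, geometries and harmonic frequencies: B3LYP-D3(BJ)/def2-SVP, gas phase; both barriers count from the separated molecules. Vibrations keep half a quantum each even at absolute zero: the zero-point energy; its change on the way to the saddle point goes into the barrier. The barrier goes from 9.5 kcal/mol in electronic energy to 9.7 kcal/mol with zero-point energy: by +0.2 kcal/mol. 56 reactions counted for the class: a median correction of +0.7 kcal/mol, four in five between +0.4 kcal/mol and +1.2 kcal/mol. Among these reactions a correction of +0.7 kcal/mol brought the electronic barrier to the one with zero-point energy, within a margin of 0.5 kcal/mol, in at least four cases in five. This reaction's own sum, 10.2 kcal/mol, misses the computed 9.7 kcal/mol by 0.5 kcal/mol: inside the margin.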